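In `FC(F)(F)[C:1]([CH:7]=[C:4]=[O:8])=[O:3].C[C:6](CCC#N)=[O:5]>>C[C@:6]1(CCC#N)[O:3][C:1](C(F)(F)F)=[CH:7][C:4](=[O:8])[O:5]1` the bonds to be made are O3-C6 and C4-O5, and no bond is broken outright. As drawn, from left to right, this step is a [4+2] cycloaddition of an alpha-oxoketene with a carbonyl compound to a 1,3-dioxin-4-one.

The oxoketene `[O:8]=[C:4]=[CH:7][C:1](=[O:3])C(F)(F)F` has a chain of three carbons running from the ketone carbon C1 through C7 to the ketene carbon C4. C1 carries the trifluoromethyl group and a double bond to O3. C7 carries one hydrogen and a double bond to C4, and C4 has a second double bond, to O8. The partner `C[C:6](=[O:5])CCC#N` is a ketone: C6 bears a double bond to O5, a methyl group and a chain of two methylene units that ends in the cyano group. That cyano group stands apart from the reacting atoms, and none of its bonds is on the list of changes. The oxoketene contributes the four atoms O3, C1, C7 and C4 to the new ring, and the ketone contributes the two atoms C6 and O5. O3 joins C6, and O5 joins C4. The O3-C1 bond drops to a single bond, the C1-C7 bond rises to a double bond, the C7-C4 bond drops to a single bond, and the C6-O5 bond drops to a single bond. The product `C[C@@:6]1(CCC#N)[O:5][C:4](=[O:8])[CH:7]=[C:1](C(F)(F)F)[O:3]1` holds a new six-membered ring of C6, O3, C1, C7, C4 and O5. C6 is now a stereocentre bearing two ring oxygens, the methyl group and the cyano-ended chain. C1 bears the trifluoromethyl group, and C4 bears O8 outside the ring.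

Barriers from the complex of the two partners, in electronic energy, in the gas phase, on geometries optimised at B3LYP-D3(BJ)/def2-SVP. Counted from the separated molecules this step's barrier at B3LYP/def2-SVP is 1.7 kcal/mol: the two first bind to a complex 5.7 kcal/mol below them, and it is from that complex that the climb to the saddle point starts; so the barriers here count from it. The depth of the complex is no sharp number here: in a double-zeta basis close partners borrow each other's basis functions, and that lowers both the complex and the transition state by a few kcal/mol against the separated molecules. -1.4 kcal/mol: by so much this step's barrier moves from B3LYP/def2-SVP, 7.4 kcal/mol, to B3LYP-D3(BJ)/def2-SVP, 6.0 kcal/mol. The class's own record, 248 steps computed alike: a median move of -0.7 kcal/mol, eight of ten from -1.7 kcal/mol to +1.4 kcal/mol: this step lies inside that span. A next step of this class computed alike: its barrier at B3LYP/def2-SVP plus the class's median, give or take 2.1 kcal/mol, is what to expect at B3LYP-D3(BJ)/def2-SVP: it held in eight of ten or more of these steps. For this step too the sum came within the allowance: 6.7 kcal/mol, 0.7 kcal/mol from its barrier at B3LYP-D3(BJ)/def2-SVP; without the median added the miss is 1.4 kcal/mol; this step is one of the 248 steps counted.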